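Look at what sits around the reacting atoms in `C[C@:9]1(C2CCC2)[CH:3]=[CH:5][CH2:8][S:1]1(=O)=O>>C/[C:9](C1CCC1)=[CH:3]/[CH:5]=[CH2:8].O=[S:1]=O`: you have a sulfur, S1, carrying two oxygens by double bonds and bonded to two carbons, C9 and C8. As drawn, from left to right, this step is a cheletropic loss of sulfur dioxide from a 3-sulfolene to a diene. What does C9 bear? A methyl group and a cyclobutyl ring, besides S1 and C3. That is four different neighbours, and the carbon is drawn with a defined configuration. And C8? Two hydrogens, with S1 and C5 as its other neighbours. Between these two carbons lie C3 and C5, each with one hydrogen, joined by the double bond of the reactant. Count round the reactant and you get a ring of five atoms: S1, C9, C3, C5 and C8. The methyl group and the cyclobutyl ring keep their own bonds on both sides of the arrow.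

Which bonds change? At the sulfur, C9-S1 breaks and C8-S1 breaks, and the ring of five is open. Along the carbons, C3-C5 drops to a single bond, while C9-C3 rises to a double bond and C5-C8 rises to a double bond. What is new on the right? C9 now bears its methyl group and cyclobutyl ring at one end of an open diene, drawn with the methyl group and C5 on opposite sides of the C9-C3 double bond. C8 is now a terminal methylene, and S1 bears just its two oxygens, as sulfur dioxide.

Both barriers are electronic energies in the gas phase, counted from the reactant at its lowest located minimum, on geometries from B3LYP-D3(BJ)/def2-SVP. +14.2 kcal/mol: by so much this step's barrier moves from B3LYP-D3(BJ)/def2-SVP, 23.1 kcal/mol, to ωB97M-V/def2-TZVP, 37.3 kcal/mol. Over 477 steps of the class, computed alike, that change has a median of +14.2 kcal/mol; its middle eight tenths run from +13.2 kcal/mol to +15.4 kcal/mol: this step lies inside that span. A next step of this class computed alike: its barrier at B3LYP-D3(BJ)/def2-SVP plus the class's median, give or take 1.2 kcal/mol, is what to expect at ωB97M-V/def2-TZVP: it held in eight of ten or more of these steps. On this step itself 23.1 kcal/mol with the median added gives 37.3 kcal/mol, 0.0 kcal/mol from the 37.3 kcal/mol at ωB97M-V/def2-TZVP: within that allowance.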